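`O=c1o[cH:1][cH:3][cH:7][cH:9]1.C1CC1[CH:6]=[CH2:2]>>O=C1O[C@H:1]2[CH:3]=[CH:7][C@@H:9]1[CH2:2][C@H:6]2C1CC1`

`O=c1o[cH:1][cH:3][cH:7][cH:9]1.c1ccc([CH:6]=[CH2:2])nc1>>O=C1O[C@H:1]2[CH:3]=[CH:7][C@@H:9]1[CH2:2][C@H:6]2c1ccccn1`

As drawn, from left to right, either reaction is a Diels-Alder reaction of a 2-pyrone with an alkene.

Same in both: the diene is the pyrone, a six-membered ring of five carbons and one oxygen. Going round from the ring oxygen, the atoms are C1, C3, C7, C9 and then the carbonyl carbon, which closes the ring back to that oxygen. So C1 carries the ring oxygen and C9 carries the carbonyl carbon. The alkene partner is also built the same way in both: C2 is its methylene end and C6 is the other alkene carbon.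

Two bonds form, C9-C2 and C1-C6, and no bond breaks. C3-C1 and C9-C7 are drawn double in the pyrone, and each drops to a single bond. C7-C3, drawn single between them, rises to a double bond. C2-C6 drops to a single bond.

The one change is the group on C6. In the cyclopropyl member it is a three-membered carbon ring. In the 2-pyridyl member it is a six-membered ring with one nitrogen, joined through the carbon next to that nitrogen. Either way, the group sits directly on a reacting atom, one that takes a new bond.

Each product is a bridged bicyclic lactone with C1 and C9 as bridgeheads. Three two-atom bridges link them: the ring oxygen with the carbonyl carbon, C3 with C7, and C2 with C6.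

The kind of energy and the medium stay the same throughout: electronic energy, in the gas phase; gaps of 1.0 kcal/mol or less are left uncalled; the two barriers have the same kind of zero: the separated molecules; both levels use one set of geometries, optimised at B3LYP-D3(BJ)/def2-SVP.

At B3LYP/def2-SVP, the cyclopropyl member has a barrier of 27.6 kcal/mol and the 2-pyridyl member one of 26.0 kcal/mol; the gap is 1.6 kcal/mol, and the lower barrier is the 2-pyridyl member's.

The barriers at B3LYP-D3(BJ)/def2-SVP are 17.6 kcal/mol for the cyclopropyl member and 14.7 kcal/mol for the 2-pyridyl member; the gap is 2.9 kcal/mol, and the lower barrier is the 2-pyridyl member's.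

With the change of level the cyclopropyl member's barrier moves by -10.0 kcal/mol and the 2-pyridyl member's by -11.3 kcal/mol: the gap (the 2-pyridyl member's barrier less the cyclopropyl member's) goes from -1.6 kcal/mol to -2.9 kcal/mol and so moves by 1.3 kcal/mol.

With 183 pairs of 132 reactions of this class counted, the same change of level moves a barrier by 11.0 kcal/mol in the median and a pair's gap by 0.8 kcal/mol, sizes without sign; eight of ten gaps move by 1.4 kcal/mol or less; the order that is called at B3LYP/def2-SVP, in 125 pairs, stands at B3LYP-D3(BJ)/def2-SVP in 110, is turned round in 1 and is too close to call in 14; the count takes in this pair too.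

As for a further pair of this class, what the gap is at B3LYP/def2-SVP serves as the estimate at B3LYP-D3(BJ)/def2-SVP, and eight of ten stay within 1.4 kcal/mol of that; against a gap's 0.8 kcal/mol, a barrier's own median move is 11.0 kcal/mol: twice as much or more; what is counted is what the change of level does to a pair's gap, not the error of either level.

For this pair the gap's move is 1.3 kcal/mol: within the 1.4 kcal/mol that covers eight cases of ten; the order of the two holds, with the 2-pyridyl member the lower at B3LYP/def2-SVP as at B3LYP-D3(BJ)/def2-SVP.

How often such an estimate holds was counted on some computed cases of the class; for further cases it may hold less often.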